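Start with what sits on the reacting atoms in `N#CC/[CH:1]=[S+:4]/[O-:2].CC(=O)[C:7]#[CH:6]>>CC(=O)[C:7]1=[CH:6][O:2][S:4][C@@H:1]1CC#N`. C1 carries one hydrogen and a cyanomethyl group, a methylene carbon with the cyano group on it. C1 is drawn double-bonded to S4, and S4 in turn carries O2, with a formal plus charge on S4 and a formal minus charge on O2. The partner is a terminal alkyne: C6 carries one hydrogen, and C7 carries an acetyl group, whose carbonyl carbon is bonded directly to C7. As drawn, from left to right, this step is a 1,3-dipolar cycloaddition of a sulfine (a thiocarbonyl oxide) to an alkyne. The sulfine brings three atoms in a row, C1, S4 and O2, and its two ends are C1 and O2. The alkyne brings C7 and C6. Two bonds form, and the drawing says which end goes where: C1-C7 joins the carbon with the cyanomethyl group to the carbon with the acetyl group, and O2-C6 joins the oxygen to the alkyne carbon with the hydrogen. C1-S4 drops to a single bond. C7-C6 drops to a double bond. The acetyl group and the cyano group are drawn unchanged on both sides, and the hydrogens on C1 and C6 stay on those atoms. The product, `CC(=O)[C:7]1=[CH:6][O:2][S:4][C@@H:1]1CC#N`, holds a new five-membered ring of C1, C7, C6, O2 and S4, with both formal charges gone. C1 now bears its hydrogen and cyanomethyl group along with S4 and C7, and it is drawn as a stereocentre. C7 keeps the acetyl group and has a ring double bond to C6, which holds its hydrogen and the new link to O2. O2 and S4 are neighbours in the ring, each with two single bonds. Gas phase, electronic energies, barriers from the separated molecules; the geometries come from B3LYP-D3(BJ)/def2-SVP. From M06-2X/def2-TZVP to ωB97M-V/def2-TZVP this step's barrier goes from 14.5 kcal/mol to 14.6 kcal/mol: by +0.1 kcal/mol. The 511 steps of its class computed alike show -0.5 kcal/mol in the median for that change, eight of ten between -1.1 kcal/mol and +0.2 kcal/mol: this step lies inside that span. A small median move, -0.5 kcal/mol: on a next step of this class computed alike allow for 0.7 kcal/mol around the barrier at M06-2X/def2-TZVP with the median added: so near the sum came to the barrier at ωB97M-V/def2-TZVP in eight of ten or more of these steps. Tried on this step: 14.0 kcal/mol expected, 14.6 kcal/mol found at ωB97M-V/def2-TZVP: off by 0.6 kcal/mol, inside the allowance.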